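The forecaster thought at once of the linear dipole on seeing `c1c(Cc2nn(c(=O)c3c2cccc3)C[CH:2]=[CH2:6])ccc(c1)OC.[O-:9][N+:7]#[C:3]C1CCCCC1>>c12c(nn(c(c2cccc1)=O)C[C@H:2]1[CH2:6][C:3](C2CCCCC2)=[N:7][O:9]1)Cc1ccc(OC)cc1`. The reaction is a cycloaddition of a nitrile oxide to a terminal alkene. The forecaster had the structures, the bonds that change, the method and what was asked, but no number.

Which atoms meet? In the substrate, C6 is the terminal methylene carbon of the double bond, and C2 is the carbon joined to the methylene group on the ring nitrogen. In the cyclohexyl nitrile oxide, C3 bears the cyclohexyl ring and N7 stands between C3 and O9. The drawn product has two new bonds, C6-C3 and C2-O9, and these close a ring that holds C2, C6, C3, N7 and O9.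

How high should the barrier be? The forecaster reasoned that the barrier would be paid chiefly in distortion: the linear dipole would have to bend and the alkene carbons would have to pyramidalize. It expected the cyclohexyl group on C3 to make that bending slightly dearer. The forecaster thought the allylic nitrogen would change the alkene only slightly, since it would have no conjugation with the double bond. It expected the ring system and carbonyl group of the substrate to hold the polar dipole in the reactant pair. The forecaster reasoned that part of this hold would be lost at the compact transition state, and it concluded that this loss would push the barrier up slightly.

How long should the two new bonds be at the transition state? The forecaster reasoned that C6-C3 would be the shorter bond, since C6 would be free of substituents and the attack on it would carry the main orbital interaction. It expected C2-O9 to be the longer because the substituent on C2 and a later bond to oxygen should hold it back.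

A neural network potential named OrbMol v2 gave energies and structures. The potential approximates ωB97M-V/def2-TZVPD. Energies and geometries both carry a correction from a small network taught on related steps at the potential's target DFT level. The scale is gas-phase electronic energy, from the complex of both partners.

How high is the barrier in the calculation? The climb comes out as a barrier of 15.5 kcal/mol. The blind forecast of 16.0 kcal/mol for the barrier turned out 0.5 kcal/mol too high. One arrangement and conformer of the partners was followed, and a lower one is not ruled out.

What separates the two sides of the step? The calculation returns a -45.9 kcal/mol reaction energy from the first minimum to the last. The product ring has C6-C3 measuring 1.51 Å at the product end and C2-O9 at 1.44 Å at the path's product end.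

How far have the bonds changed at the transition state? GFN2-xTB yielded charges and Wiberg bond orders. The two new bonds show a bond order of 0.27 for C6-C3 in the transition state and a bond order of 0.18 for C2-O9. The bonds present in the reactants show a bond order of 1.70 for C6-C2, a bond order of 2.11 for C3-N7 and a bond order of 1.36 for N7-O9. Between the partners, the substrate has given up electron density at the saddle point, and the cyclohexyl nitrile oxide has taken up electron density at the saddle point.

What remains is the distance across each new bond. The optimised saddle point shows C6-C3 measuring 2.15 Å. The forecast of 2.24 Å for C6-C3 proved 0.09 Å too long. For the carbon-oxygen contact, the structure shows a C2-O9 distance of 2.33 Å at the saddle. The guess of 2.42 Å for C2-O9 lay 0.09 Å too long.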